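In `C[C:6]#[N+:4][N-:5]c1ccccc1.C[C:9]#[C:3]CO>>C[c:6]1[n:4][n:5](-c2ccccc2)[c:3](CO)[c:9]1C` the bonds to be made are C6-C9 and N5-C3, and the bonds to be taken from triple to double order are C6-N4 and C9-C3. As drawn, from left to right, this step is a 1,3-dipolar cycloaddition of a nitrile imine to an alkyne. The nitrile imine `C[C:6]#[N+:4][N-:5]c1ccccc1` offers a chain of three atoms, C6, N4 and N5, in that sequence. C6 carries a methyl group and is drawn with a triple bond to N4. N4 bears a formal positive charge and carries no substituent. N5 bears a formal negative charge and carries a phenyl group. The alkyne `C[C:9]#[C:3]CO` offers two atoms, C9 and C3, joined by a triple bond. C9 carries a methyl group, and C3 carries a hydroxymethyl group, whose oxygen takes no part in the bond changes. The two ends of the three-atom chain each meet one alkyne carbon: C6 bonds to C9, the carbon with the methyl group, and N5 bonds to C3, the carbon with the hydroxymethyl group. The two nitrogen atoms stay bonded to each other. No hydrogen atom moves, and no bond is marked as broken. Every atom of both molecules stands in the one product, `C[c:6]1[n:4][n:5](-c2ccccc2)[c:3](CO)[c:9]1C`. Its new feature is a five-membered ring of C6, N4, N5, C3 and C9, closed by C6-C9 and N5-C3, with C6-N4 and C9-C3 drawn as double bonds in that ring. The two formal charges of the nitrile imine are absent from this neutral ring as drawn. Both barriers are electronic energies in the gas phase, counted from the complex of the two partners, on geometries from B3LYP-D3(BJ)/def2-SVP. The two molecules first bind to a complex that lies 13.2 kcal/mol below them at B3LYP-D3(BJ)/def2-SVP; the saddle point lies above that complex and 1.9 kcal/mol below the separated molecules: hence the barriers here count from the complex. The depth of the complex is no sharp number here: in a double-zeta basis close partners borrow each other's basis functions, and that lowers both the complex and the transition state by a few kcal/mol against the separated molecules. From B3LYP-D3(BJ)/def2-SVP to ωB97M-V/def2-TZVP this step's barrier goes from 11.3 kcal/mol to 13.8 kcal/mol: by +2.5 kcal/mol. In its class, 153 steps computed alike, the same change comes to +1.8 kcal/mol in the median and to between +0.7 kcal/mol and +2.9 kcal/mol in eight of ten: this step lies inside that span. For a next step of this class computed alike: add the class's median to the barrier at B3LYP-D3(BJ)/def2-SVP and allow for 1.1 kcal/mol: in eight of ten or more of these steps the sum lay that near the barrier at ωB97M-V/def2-TZVP. For this step the sum is 13.1 kcal/mol and the barrier at ωB97M-V/def2-TZVP 13.8 kcal/mol: 0.7 kcal/mol apart, within the allowance; taken as it is, the barrier at B3LYP-D3(BJ)/def2-SVP misses that at ωB97M-V/def2-TZVP by 2.5 kcal/mol; this step is itself among the 153 steps counted.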